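Notes to self on one step: `CNC(=O)/[CH:9]=[CH:2]\[CH:1]=[CH:5]/[CH:7]=[CH2:4]>>CNC(=O)[C@@H:9]1[CH2:4][CH:7]=[CH:5][CH:1]=[CH:2]1`. First thing on seeing the structures: the forecaster reasoned that the geometry at the inner double bond C5-C1 would let the open chain curl into a helix with its two ends close. The step drawn here, read from left to right, is a 6 pi electrocyclic ring closure.

Reading the drawing first. C4 is the methylene end of the chain. C9 is the other end, and it carries the amide group with the methyl on nitrogen. C2-C9, C5-C1 and C4-C7 are drawn double in the open chain. Ring closure joins the two ends, so C4-C9 forms as a new bond. C4-C7, C5-C1 and C2-C9 each drop to a single bond, while C7-C5 and C1-C2 each rise to a double bond. The drawn product has a ring of six carbons, and the amide group stays on it as a side group. In that ring C9 bears the amide group and one hydrogen, and it is drawn as a stereocentre; C4 has become a ring methylene. The path followed here has an s-trans transition state, with the oxygen of the carbonyl group on C9 on the side of its bond to C9 away from the double bond C2-C9.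

On the height of the climb, the forecaster reasoned that six atoms would have to organise into a compact helix while the double bonds shifted at once. The chain would also go from floppy and extended to a tight cyclic transition state, and the forecaster reasoned that this loss of freedom would add to the free-energy cost. The forecaster judged the amide on C9 to be electron-withdrawing, and it reasoned that the group would polarise the chain and lower the barrier by a limited amount.

On the transition state itself, the forecaster pictured partial bonding spread over all six carbons, and it expected the forming bond C4-C9 to be long. The forecaster judged the new bond and the other bond orders to be partway at that point, so it concluded that the transition state would be central between reactant and product.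

Now the calculation, starting with the height of the climb. What follows is free energy (harmonic, 1 atm) at ωB97M-V/def2-TZVP on geometries from B3LYP-D3(BJ)/def2-SVP in the gas phase wherever nothing else is named, with each barrier counted from the reactant at its lowest located minimum. For this ring closure the calculation gives a barrier of 31.1 kcal/mol in free energy (harmonic, 1 atm) above the reactant at its lowest located minimum at ωB97M-V/def2-TZVP//B3LYP-D3(BJ)/def2-SVP in the gas phase. The blind forecast of 28.0 kcal/mol for the barrier in free energy (harmonic, 1 atm) above the reactant at its lowest located minimum at ωB97M-V/def2-TZVP//B3LYP-D3(BJ)/def2-SVP in the gas phase lies 3.1 kcal/mol under the calculated value.

Set against each other, the open chain and the ring show a reaction energy in free energy (harmonic, 1 atm) between the separate, relaxed molecules of the two sides at ωB97M-V/def2-TZVP//B3LYP-D3(BJ)/def2-SVP in the gas phase that comes to -16.8 kcal/mol.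

Next, the geometry of the new bond. For scale, the finished bond has C4-C9 at 1.54 Å at the product end of the path; the saddle point has C4-C9 at 2.34 Å at the transition state. The forecast of 2.15 Å for C4-C9 is 0.19 Å shorter than the calculated value.

How far have the bonds come at that point? By bond order is meant the Wiberg bond order in the IAO basis, by charge the IAO charge, at B3LYP-D3(BJ)/def2-SVP. The new bond carries a bond order of 0.37 for C4-C9 at the transition state, and C4-C9 has covered 36% of the way to its product bond order. On the bonds drawn double in the open chain, the same point has a bond order of 1.50 for C4-C7, a bond order of 1.44 for C2-C9 and a bond order of 1.42 for C5-C1. The double bonds drawn in the ring come in with a bond order of 1.42 for C7-C5 and a bond order of 1.42 for C1-C2. Along the path the bonds change in one stage. The blind forecast that the transition state would be central does not hold: the transition state is early.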